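`COC[C:2]([CH:6]=[CH2:7])=[N+:5]=[N-:4]`

C7-N4 is the one bond to be made in `COC[C:2]([CH:6]=[CH2:7])=[N+:5]=[N-:4]>>COC[C:2]1=[CH:6][CH2:7][N:4]=[N:5]1`, and no bond is lost outright. Alongside it, C6-C2 rises to a double bond, and C7-C6 and C2-N5 drop to single bonds.

What is joined to what at the start? C2 carries three groups: the methoxymethyl group, the vinyl group and the diazo group. The vinyl group consists of C6 and C7, with C7 as its methylene end. The diazo group runs from C2 through N5 to N4, with the formal plus charge on N5 and the formal minus charge on N4. So the atoms C7, C6, C2, N5 and N4 make an open chain, with a carbon at one end and a nitrogen at the other. That chain holds three double bonds as drawn: one in the vinyl group and two in the diazo group.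

Which atoms meet? The two ends of the chain, C7 and N4, are the pair that bond. The chain has four links, and the new bond is the fifth, so a ring closes.

What stands at the end? The product `COC[C:2]1=[CH:6][CH2:7][N:4]=[N:5]1` has a ring of five atoms as drawn: C2, C6, C7, N4 and N5. It holds two double bonds, one between C2 and C6 and one between N4 and N5, and the new single bond C7-N4 takes the place of the third. C7 is now a ring methylene between C6 and N4. The formal charges are gone. No hydrogen moves: C7 has two in both structures and C6 has one in both. The methoxymethyl group stays on C2 throughout.

How high is the barrier to closing this ring?

Energies are electronic, at B3LYP-D3(BJ)/def2-SVP; the barrier is counted from the minimum at the reactant end of the path; each number in a solvent rests on single points at the gas-phase geometries and is set against the gas phase; 0.5 kcal/mol or less counts as about the same. The calculation puts the ring closure at a barrier of 25.8 kcal/mol in the gas phase.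

Acetonitrile lowers the barrier by 0.5 kcal/mol in the conductor-like model and lowers it by 1.2 kcal/mol in SMD: the first counts as about the same as in the gas phase.

Toluene lowers the barrier by 0.2 kcal/mol in the conductor-like model and lowers it by 0.8 kcal/mol in SMD: the first counts as about the same as in the gas phase.

Acetonitrile and toluene leave the barrier about where the other does, 0.3 kcal/mol apart, both in the conductor-like model.

By charge is meant the IAO charge. The labelled atoms are C2, C6, C7, N4 and N5, the carbons and nitrogens of the chain from the methylene end to the terminal nitrogen, and the bonds that change at them are C7-N4, which forms, C6-C2, which rises to a double bond, C7-C6 and C2-N5, which drop to single bonds, and N5-N4, whose computed order changes though it is drawn double on both sides. The labelled atoms bear 0.34 e less charge, whatever its sign, at the transition state than at the reactant end of the path. In every 100 steps computed alike whose labelled atoms bear over 0.10 e less charge, signs aside, at the transition state, acetonitrile in the conductor-like model lowers the barrier in 31, raises it in 33 and leaves it about the same in 36: this step belongs to the 36 with about the same barrier; in SMD acetonitrile lowers this step's barrier.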